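Read from the drawn structures, the diazo compound `COC(=O)[C:6](C#N)=[N+:3]=[N-:2]` carries two groups on C6, a methyl ester group and a cyano group, and C6 is joined to N3, which bears the terminal N2. The alkyne `CO[C:8]#[CH:7]` has a methoxy group on C8 and a hydrogen on C7. In the product `COC(=O)[C@:6]1(C#N)[N:3]=[N:2][CH:7]=[C:8]1OC` these atoms are members of one ring. C6-C8 forms and N2-C7 forms in the same step. The substituted carbon of the alkyne thus ends up next to the carbon that holds the ester and the cyano group, and C6 becomes a centre with four different neighbours. C8-C7, drawn triple in the alkyne, drops to a double bond, and C6-N3, drawn double in the diazo compound, drops to a single bond. At the saddle point the reacting atoms form a ring of five atoms, and the ester carbonyl group is in an s-cis arrangement with the C6-N3 bond.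

What the drawing leaves open is the height of the saddle point and the energy of the ring closure. A second question belongs to any quoted barrier: how does the number for this one step differ when the level is exchanged while the structures are kept? A convention is needed before any energy is quoted: the level is B3LYP-D3(BJ)/def2-SVP in the gas phase and the energies are given in electronic energy, unless something else is named; a barrier is counted from the separated molecules. All other levels are single points on the structures optimised there, the saddle point and the minima on both sides.

The geometry's own level yields a barrier in electronic energy above the separated molecules at B3LYP-D3(BJ)/def2-SVP in the gas phase that comes to 16.0 kcal/mol. The ring closure comes with a reaction energy of -49.5 kcal/mol in electronic energy between the separate, relaxed molecules of the two sides at B3LYP-D3(BJ)/def2-SVP in the gas phase.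

The nearest relative by name comes next, for which the calculation finds a barrier in electronic energy above the separated molecules at B3LYP/def2-SVP//B3LYP-D3(BJ)/def2-SVP in the gas phase that comes to 23.0 kcal/mol. Set against the starting level, going from B3LYP-D3(BJ)/def2-SVP to B3LYP/def2-SVP//B3LYP-D3(BJ)/def2-SVP, in electronic energy in the gas phase, raises the barrier, counted from the separated molecules, by 7.0 kcal/mol.

With the other small basis set the result is a barrier in electronic energy above the separated molecules at B3LYP-D3(BJ)/6-31G(d)//B3LYP-D3(BJ)/def2-SVP in the gas phase that comes to 14.1 kcal/mol. Here going from B3LYP-D3(BJ)/def2-SVP to B3LYP-D3(BJ)/6-31G(d)//B3LYP-D3(BJ)/def2-SVP, in electronic energy in the gas phase, lowers the barrier, counted from the separated molecules, by 1.9 kcal/mol.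

Another hybrid on the original basis set follows: going from B3LYP-D3(BJ)/def2-SVP to PBE0-D3(BJ)/def2-SVP//B3LYP-D3(BJ)/def2-SVP, in electronic energy in the gas phase, moves the barrier, counted from the separated molecules, by 0.3 kcal/mol, which counts as about the same.

Two levels remain in the survey. One of them has a barrier in electronic energy above the separated molecules at M06-2X/6-311+G(d,p)//B3LYP-D3(BJ)/def2-SVP in the gas phase that comes to 20.7 kcal/mol, and going from B3LYP-D3(BJ)/def2-SVP to M06-2X/6-311+G(d,p)//B3LYP-D3(BJ)/def2-SVP, in electronic energy in the gas phase, raises the barrier, counted from the separated molecules, by 4.8 kcal/mol. For the other, going from B3LYP-D3(BJ)/def2-SVP to ωB97X-D/6-311+G(d,p)//B3LYP-D3(BJ)/def2-SVP, in electronic energy in the gas phase, raises the barrier, counted from the separated molecules, by 5.8 kcal/mol.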